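What the forecaster could see was a pair of drawn structures, the list of bonds that change, and the method to be used; what it could not see was any energy, any distance, or any other quantity from the calculation itself. The step in question is `C[C@@H:3]([C:1]#N)/[C:9](N)=[N:2]/N>>C/[CH:3]=[C:9](\N)[N:2](N)[C:1]#N`. In the reactant `C[C@@H:3]([C:1]#N)/[C:9](N)=[N:2]/N` the cyano carbon C1 is attached to C3, a saturated carbon that also carries a methyl group and one hydrogen. C3 is joined to C9, which bears an amino group and is drawn with a double bond to N2; N2 in turn carries a second amino group. In the product `C/[CH:3]=[C:9](\N)[N:2](N)[C:1]#N` the cyano group stands on N2. Read off the drawings, N2-C1 forms and C3-C1 breaks, while C3-C9 rises to a double bond and C9-N2 drops to a single bond. The four reacting atoms C1, C3, C9 and N2 make up a four-membered ring at the transition state.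

From these structures the forecaster reasoned toward a barrier. It reasoned that the cyano group, being small and linear, could bind to both termini at once, and that this should make the shift easier than that of a simple alkyl group. The forecaster argued that a migration across a frame of only three atoms would nevertheless be geometrically demanding. The barrier was therefore expected to lie above ordinary pericyclic values but below the cost of cleaving the bond between carbon and the cyano group homolytically.

On geometry, the forecaster pictured a bridging cyano carbon whose two partial bonds should both be long. It expected the breaking bond to be the longer of the two, since it thought bonds between carbon and nitrogen to be intrinsically shorter. The forecaster assumed that bond making and bond breaking would be roughly balanced, and that the frame would stand midway between its two double-bond patterns. A central transition state was the expected outcome.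

The calculation can now be taken item by item, beginning with the geometry. It locates a saddle point with a single imaginary frequency of 390i cm-1, and the path runs in one stage. For the new bond the calculation gives N2-C1 at 1.47 Å at the transition state, to be set beside N2-C1 at 1.34 Å at the product end of the path. On this distance, the blind forecast of 2.05 Å for N2-C1 at the transition state was 0.58 Å too long. For the bond to the departing carbon the calculation gives C3-C1 at 1.93 Å, against C3-C1 at 1.47 Å at the reactant end of the path. On this second distance, the blind forecast of 2.15 Å for C3-C1 at the transition state was 0.22 Å too long.

The motion along the reaction coordinate is the next question. In the calculated mode, of the stretching of the two forming and breaking bonds in the imaginary mode, C3-C1 makes up 88%, and of the stretching of the two forming and breaking bonds in the imaginary mode, N2-C1 makes up 12%.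

Distances alone do not say how much bonding is present, and a convention is needed here: charges are IAO charges and bond orders are Wiberg bond orders in the IAO basis, at B3LYP-D3(BJ)/def2-SVP. The calculation gives N2-C1 with a bond order of 0.88 at the transition state and C3-C1 with a bond order of 0.49. The frame shows C3-C9 with a bond order of 1.12 and C9-N2 with a bond order of 1.33. Expressed as progress, N2-C1 has covered 75% of the way to its product bond order, and C3-C1 has covered 53% of the way to its product bond order. Against the forecast of a midway frame and a rough balance, the frame leans toward the reactant's pattern and bond making runs ahead of bond breaking. By the same count, on average the two forming and breaking bonds stand at 64% of their change in bond order. As to where the saddle point lies along the path, the blind forecast that the transition state would be central does not hold: the saddle point is late.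

The charges at the three atoms of the migration can be followed in the same scheme. At the migrating carbon the calculation gives a charge of 0.14 e on C1 at the reactant end of the path and a charge of 0.11 e on C1 at the transition state. At the carbon being left it gives a charge of -0.14 e on C3 at the reactant end of the path and a charge of -0.28 e on C3 at the transition state. At the receiving nitrogen it gives a charge of -0.26 e on N2 at the reactant end of the path and a charge of -0.06 e on N2 at the transition state.

There remain the energies, for which the convention is as follows: barriers are counted from the minimum at the reactant end of the path; unless something else is named they are given in electronic energy, in the gas phase, at ωB97M-V/def2-TZVP//B3LYP-D3(BJ)/def2-SVP. Between reactant and product the calculation gives a reaction energy in electronic energy between the minima at the two ends of the path at ωB97M-V/def2-TZVP//B3LYP-D3(BJ)/def2-SVP in the gas phase that comes to 20.5 kcal/mol. For the climb to the saddle point it gives a barrier of 60.2 kcal/mol in electronic energy above the minimum at the reactant end of the path at ωB97M-V/def2-TZVP//B3LYP-D3(BJ)/def2-SVP in the gas phase. On the height of this climb, the blind forecast of 46.0 kcal/mol for the barrier in electronic energy above the minimum at the reactant end of the path at ωB97M-V/def2-TZVP//B3LYP-D3(BJ)/def2-SVP in the gas phase was 14.2 kcal/mol too low.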